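`CC(C)(C)[C:2](=[O:8])[SiH3:5]>>CC(C)(C)[C:2][O:8][SiH3:5]`

`c1ccc([C:2](=[O:8])[SiH3:5])cc1>>c1ccc([C:2][O:8][SiH3:5])cc1`

One class holds both reactions shown: taken from left to right as drawn, either one is a 1,2-shift of silicon from carbon to oxygen in an acylsilane.

The single change between the two reactions is the group on C2: a tert-butyl group in the tert-butyl member, a phenyl ring attached through one ring carbon in the phenyl member. In both members the left-hand side is the acylsilane, with C2 bearing that group, O8 and a silyl group whose silicon is Si5. The right-hand side is one molecule as well, a chain of group, C2, O8 and Si5, in which C2 has two neighbours and no formal charge. Si5-O8 is the new bond on the right-hand side. Si5-C2 is gone from it, and C2-O8 drops to a single bond. On each side the changed group is bonded directly to C2, an atom whose bonds change. Its attached carbon stands two bonds from both O8 and Si5 on the left-hand side, and on the right-hand side two bonds from O8 and three from Si5.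

Only the kind of energy changes; level and medium stay B3LYP-D3(BJ)/def2-SVP and the gas phase; reactants and products keep the structures optimised at B3LYP-D3(BJ)/def2-SVP, where their harmonic frequencies are computed as well; which member has the lower, that is the more negative, reaction energy is said only for differences above 1.0 kcal/mol; one definition serves both members: right-hand side less left-hand side, taken between the reactant and the product, each at its lowest located minimum; the conditions behind a free energy are an ideal gas at 1 atm for each molecule, and 298.15 K.

The reaction energies in electronic energy are 35.9 kcal/mol (the tert-butyl member) and 32.9 kcal/mol (the phenyl member); the difference comes to 3.0 kcal/mol, and the lower value belongs to the phenyl member.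

In free energy, 35.1 kcal/mol is computed as the reaction energy of the tert-butyl member, 32.8 kcal/mol as that of the phenyl member: the phenyl member is lower in reaction energy by 2.3 kcal/mol.

The difference, the phenyl member's reaction energy less the tert-butyl member's, is what a formal exchange would cost or give: the phenyl member's reaction forwards together with the tert-butyl member's backwards.

As the kind of energy changes, the tert-butyl member's reaction energy shifts by -0.8 kcal/mol, the phenyl member's by -0.1 kcal/mol; the difference was -3.0 kcal/mol and becomes -2.3 kcal/mol: a change of 0.7 kcal/mol.

For 98 pairs from 80 reactions of the class, the median shift of a reaction energy is 0.8 kcal/mol in size, the median change of a difference 0.4 kcal/mol; eight in ten differences change by 0.6 kcal/mol or less; a lower member is named in electronic energy in 47 pairs; in free energy that member stays lower in 41, gives way in none, and the call is too close in 6; that count includes this pair.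

In the case of one more pair from this class, no correction is applied: the difference in electronic energy is taken over in free energy, and eight times out of ten that misses by 0.6 kcal/mol or less; the ranking is kept in 41 of 47 ranked pairs; for a single reaction energy the median shift is 0.8 kcal/mol, two times the difference's 0.4 kcal/mol or more; the 0.6 kcal/mol reflects how the differences scatter, not how accurate the harmonic treatment is.

For this pair the rule is off by 0.7 kcal/mol, a miss outside the 0.6 kcal/mol that covers eight pairs in ten; and the phenyl member keeps the lower reaction energy from electronic energy to free energy.

How often such an estimate holds was counted on some computed cases of the class; for further cases it may hold less often.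

B3LYP-D3(BJ)/def2-SVP puts the electronic reaction energies too high: on the same geometries ωB97M-V/def2-TZVP gives +28.9 kcal/mol for the tert-butyl member and +26.3 kcal/mol for the phenyl member.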